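`C[C:7](c1ccccc1)=[N+:4]=[N-:8].N#C[C:6]#[CH:9]`

Two bonds have to be made here, C7-C9 and N8-C6, and as drawn none has to be broken outright. The starting materials are `C[C:7](=[N+:4]=[N-:8])c1ccccc1`, which carries a methyl group and a phenyl ring on C7 next to the N4 and N8 pair, and `[CH:9]#[C:6]C#N`, an alkyne with a cyano group on C6 and a hydrogen on C9. The product `C[C@:7]1(c2ccccc2)[CH:9]=[C:6](C#N)[N:8]=[N:4]1` is a five-membered ring in which C7 has become a carbon with four single bonds. In the drawn structures C7-N4 drops to a single bond, and C9-C6, a triple bond at the start, is a double bond in the product. At the saddle point the reacting atoms C7, N4, N8, C6 and C9 form a ring of five atoms.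

For somebody planning to use this step, the open questions are plain ones. How high is the barrier? How does the number differ when the same structures are handed to another level? All structures in this study, the saddle point and the minima on both sides, were optimised once, and every other level is a single point on them. As for conventions, the level is B3LYP-D3(BJ)/def2-SVP in the gas phase and the energies are given in electronic energy, unless something else is named; a barrier is counted from the separated molecules.

The geometry's own level yields a barrier in electronic energy above the separated molecules at B3LYP-D3(BJ)/def2-SVP in the gas phase that comes to 6.9 kcal/mol. The ring closure comes with a -46.9 kcal/mol reaction energy in electronic energy between the separate, relaxed molecules of the two sides at B3LYP-D3(BJ)/def2-SVP in the gas phase.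

What does the same level give once its dispersion term is left off? The answer is a barrier in electronic energy above the separated molecules at B3LYP/def2-SVP//B3LYP-D3(BJ)/def2-SVP in the gas phase that comes to 13.8 kcal/mol. In the comparison, set against B3LYP-D3(BJ)/def2-SVP, B3LYP/def2-SVP//B3LYP-D3(BJ)/def2-SVP raises the barrier, counted from the separated molecules, by 6.9 kcal/mol, both in electronic energy in the gas phase. Here the calculation finds a -40.2 kcal/mol reaction energy in electronic energy between the separate, relaxed molecules of the two sides at B3LYP/def2-SVP//B3LYP-D3(BJ)/def2-SVP in the gas phase.

Next the dispersion term is kept and the basis set is exchanged. That single point has a barrier in electronic energy above the separated molecules at B3LYP-D3(BJ)/6-31G(d)//B3LYP-D3(BJ)/def2-SVP in the gas phase that comes to 5.4 kcal/mol. Set against B3LYP-D3(BJ)/def2-SVP, B3LYP-D3(BJ)/6-31G(d)//B3LYP-D3(BJ)/def2-SVP lowers the barrier, counted from the separated molecules, by 1.5 kcal/mol, both in electronic energy in the gas phase. Beside it stands a -50.7 kcal/mol reaction energy in electronic energy between the separate, relaxed molecules of the two sides at B3LYP-D3(BJ)/6-31G(d)//B3LYP-D3(BJ)/def2-SVP in the gas phase.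

The remaining level differs from the geometry's own in both parts of its name. What does it make of the same saddle point? It returns a barrier in electronic energy above the separated molecules at ωB97X-D/6-311+G(d,p)//B3LYP-D3(BJ)/def2-SVP in the gas phase that comes to 9.8 kcal/mol. Its value for the whole step is a -53.0 kcal/mol reaction energy in electronic energy between the separate, relaxed molecules of the two sides at ωB97X-D/6-311+G(d,p)//B3LYP-D3(BJ)/def2-SVP in the gas phase. For the barrier, set against B3LYP-D3(BJ)/def2-SVP, ωB97X-D/6-311+G(d,p)//B3LYP-D3(BJ)/def2-SVP raises the barrier, counted from the separated molecules, by 3.0 kcal/mol, both in electronic energy in the gas phase.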